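`CC(=O)[C:6]#[N+:2][S-:9].CC(C)(C)[C:4]#[CH:1]`

An acetyl group is bonded to C6, the carbon end of the three-atom unit C6, N2, S9, and a tert-butyl group is bonded to C4 of the alkyne, whose other carbon, C1, carries one hydrogen. The step as drawn is `CC(=O)[C:6]#[N+:2][S-:9].CC(C)(C)[C:4]#[CH:1]>>CC(=O)[c:6]1[n:2][s:9][c:4](C(C)(C)C)[cH:1]1`. In the nitrile sulfide `CC(=O)[C:6]#[N+:2][S-:9]`, C6 is joined to N2 by a triple bond, N2 bears a formal positive charge, and the terminal sulfur S9 bears a formal negative charge. The carbonyl carbon of the acetyl group is bonded directly to C6, and its oxygen takes no part in the bonds that change. In the alkyne `[CH:1]#[C:4]C(C)(C)C`, C1 and C4 are joined by a triple bond, and the quaternary carbon of the tert-butyl group is bonded directly to C4. Each reactant thus offers two ends: C6 and S9 on one side, C1 and C4 on the other. Two pairings of these ends can be written, and the product as drawn names the one at hand. S9 ends up bonded to C4, the carbon bearing the tert-butyl group, and C6 to C1, the carbon bearing hydrogen. Two bonds form in the same step, C6-C1 and S9-C4. The product `CC(=O)[c:6]1[cH:1][c:4](C(C)(C)C)[s:9][n:2]1` has a five-membered ring of one nitrogen, one sulfur and three carbons. Around that ring the atoms run C6, N2, S9, C4, C1 and back to C6, with nitrogen and sulfur bonded to each other. The acetyl group remains on C6 and the tert-butyl group on C4, so C1, which keeps its hydrogen, stands between the two substituted ring carbons. Every atom of the two reactants reappears in the product. How high is the barrier of this step?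

No structure was relaxed in a solvent: each number there rests on single points at the gas-phase geometries and is set against the gas phase; energies are electronic, at B3LYP-D3(BJ)/def2-SVP, the barrier counted from the complex of the two partners; 0.5 kcal/mol or less counts as about the same. The calculation gives a barrier of 6.7 kcal/mol in the gas phase. With the conductor-like model, acetonitrile raises the barrier by 1.6 kcal/mol; toluene raises it by 0.8 kcal/mol. With SMD, acetonitrile raises the barrier by 2.0 kcal/mol; toluene raises it by 1.0 kcal/mol. The conductor-like model and SMD lie within 0.5 kcal/mol of each other in the barrier, for each solvent. Charges are IAO charges. The labelled atoms are, as drawn, C6, N2 and S9 of the nitrile sulfide and C1 and C4 of the alkyne: C6-C1 and S9-C4 form between them, while C6-N2 and C1-C4 are drawn as triple bonds in the reactants and as ring bonds in the product. Signs aside, the labelled atoms bear about as much charge at the transition state as at the reactant end of the path. In every 100 steps computed alike whose labelled atoms bear about as much charge, signs aside, at the transition state, acetonitrile in the conductor-like model lowers the barrier in 48, raises it in 17 and leaves it about the same in 35: this step belongs to the 17 with the higher barrier; in SMD acetonitrile raises this step's barrier.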